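Start with what is drawn. The diene is `C[C:4]1=[CH:3]C[CH:6]=[CH:2]1`, a five-membered ring with a methyl group on C4, an inner carbon of the diene. C4 is bonded to the terminus C3 on one side and to C2 on the other, and C2 is bonded to the second terminus, C6. The partner is `N#C[CH:5]=[CH2:7]`: the cyano group sits on C5, and C7 is a plain methylene end.

Two new bonds must tie the termini C3 and C6 to C5 and C7, and there are two ways to pair them. In the meta pairing C3-C5 forms and C6-C7 forms, which puts the cyano carbon next to the methyl-bearing side. In the para pairing C3-C7 forms and C6-C5 forms. In every case C4-C2 rises to a double bond, while C3-C4, C2-C6 and the alkene bond between C5 and C7 each drop to a single bond. Each pairing comes as an endo and an exo version, giving four paths, each through a ring of six reacting atoms. The endo meta path reads `C[C:4]1=[CH:3]C[CH:6]=[CH:2]1.N#C[CH:5]=[CH2:7]>>C[C:4]1=[CH:2][C@H:6]2C[C@@H:3]1[C@@H:5](C#N)[CH2:7]2`, and the endo para product is `CC1=C[C@@H]2C[C@H]1C[C@@H]2C#N`.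

The forecaster reasoned that the filled orbital of the diene meets the empty orbital of the cyano alkene. It reasoned that the methyl group on C4 should enlarge the diene's share at C3, and that the alkene's share should be largest at C7. The forecaster expected that joining C3 to C7 would put both para paths below their meta counterparts. Within each pairing it thought that endo would have a small edge over exo, and that this edge should weigh less than the choice of pairing.

For the energies, the level is ωB97M-V/def2-TZVP//B3LYP-D3(BJ)/def2-SVP in the gas phase and the energies are given in electronic energy, unless something else is named; a barrier is counted from the separated molecules. On the ranking, the blind forecast that the barriers would rise in the order the endo para path, the exo para path, the endo meta path and the exo meta path stays open: the calculation does not settle it: in rising order of the barrier in electronic energy above the separated molecules at ωB97M-V/def2-TZVP//B3LYP-D3(BJ)/def2-SVP in the gas phase: the endo para path, 13.3 kcal/mol, and the endo meta path, 13.5 kcal/mol, and the exo para path, 13.5 kcal/mol, and the exo meta path, 14.1 kcal/mol, about the same.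

The two endo paths deserve a closer look. In the calculation, the barrier in electronic energy above the separated molecules at ωB97M-V/def2-TZVP//B3LYP-D3(BJ)/def2-SVP in the gas phase of the endo para path and that of the endo meta path lie 0.2 kcal/mol apart, which counts as about the same. Across all four paths the computed values span a range of 0.8 kcal/mol between the lowest and the highest value of the barrier in electronic energy above the separated molecules at ωB97M-V/def2-TZVP//B3LYP-D3(BJ)/def2-SVP in the gas phase in the series.

What do the saddle points look like? A word on the measure: bond orders are Wiberg bond orders in the IAO basis, at B3LYP-D3(BJ)/def2-SVP. In the endo para case C3-C7 stands at 47% of its change in bond order at the transition state of the endo para path, and C6-C5 stands at 28% of its change in bond order. The exo para case can be read the same way: C3-C7 is further along than C6-C5 at the transition state of the exo para path. For the endo meta path, C3-C5 stands at 29% of its change in bond order at the transition state of the endo meta path, and C6-C7 stands at 46% of its change in bond order. The exo meta saddle point shows a synchronicity of 0.81 at the transition state of the exo meta path, and the endo para one shows a synchronicity of 0.74 at the transition state of the endo para path. As to position along the way, the transition state is early in all four paths.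

The product side comes next: in rising order of the reaction energy in electronic energy between the separate, relaxed molecules of the two sides at ωB97M-V/def2-TZVP//B3LYP-D3(BJ)/def2-SVP in the gas phase: the endo meta path, -33.1 kcal/mol, and the endo para path, -32.9 kcal/mol, and the exo para path, -32.9 kcal/mol, and the exo meta path, -32.7 kcal/mol, about the same.

For someone planning to use this cycloaddition, the question is which isomer the barriers point to, and here the endo para path and the endo meta path lie too close to name a winner.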